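How high is the barrier of this step, and what exactly is that number counted from?

Start with the bonds to be made in `Fc1ccc([N:9]=[N+:1]=[N-:8])cc1.C/[CH:7]=[CH:4]\OC(F)(F)F>>C[C@@H:7]1[N:9](c2ccc(F)cc2)[N:1]=[N:8][C@@H:4]1OC(F)(F)F`. Two bonds form, N9-C7 and N8-C4. N9 is the azide nitrogen that carries the fluorophenyl ring and N8 is the terminal nitrogen of the azide. C7 is the alkene carbon with the methyl group and C4 is the alkene carbon with the trifluoromethoxy group. N9-N1 drops to a single bond, and C7-C4 drops to a single bond. The product `C[C@H:7]1[C@@H:4](OC(F)(F)F)[N:8]=[N:1][N:9]1c1ccc(F)cc1` holds a ring of five atoms: N9, N1, N8, C4 and C7. As drawn, from left to right, this step is a 1,3-dipolar cycloaddition of an azide to an alkene.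

Your question now splits into several. How high does the saddle point stand? From which starting point is it counted? What happens to the number when the same structures go to another level? And what does a continuum of solvent do to it?

We need one convention before any number: unless something else is named, an energy here is an electronic energy at ωB97M-V/def2-TZVP on geometries from B3LYP-D3(BJ)/def2-SVP in the gas phase and a barrier is counted from the separated molecules. The calculation gives a barrier of 22.0 kcal/mol above the separated molecules, in electronic energy at ωB97M-V/def2-TZVP//B3LYP-D3(BJ)/def2-SVP in the gas phase.

Now the starting point. The two separated molecules are one zero, and the complex that the two partners form at the reactant end of the path is another, a minimum of its own. The same saddle point then has a barrier of 27.8 kcal/mol above the complex of the two partners, in electronic energy at ωB97M-V/def2-TZVP//B3LYP-D3(BJ)/def2-SVP in the gas phase. Both numbers belong to one and the same structure. How far apart do the two zeros lie at the level that produced the geometries? Counted from the complex of the two partners the barrier in electronic energy at B3LYP-D3(BJ)/def2-SVP in the gas phase is 8.1 kcal/mol higher than counted from the separated molecules. One caution: in a basis of this size each partner borrows the other's basis functions once the two are close, which lowers the complex and the transition state by a few kcal/mol against the separated molecules (basis-set superposition).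

Next comes the level of theory. What does each method give for this one saddle point? Level after level on the same structures (the saddle point and the minima on both sides, from B3LYP-D3(BJ)/def2-SVP), the barrier in electronic energy above the separated molecules in the gas phase reads 15.7 kcal/mol at B3LYP-D3(BJ)/def2-SVP, 20.8 kcal/mol at M06-2X/6-311+G(d,p), 24.8 kcal/mol at M06-2X/def2-TZVP, 21.0 kcal/mol at ωB97X-D/6-311+G(d,p) and 22.0 kcal/mol at ωB97M-V/def2-TZVP. Each entry can also be read as a shift against the level of the geometries. Taking the entries one at a time, from B3LYP-D3(BJ)/def2-SVP to M06-2X/6-311+G(d,p)//B3LYP-D3(BJ)/def2-SVP the barrier, counted from the separated molecules, rises by 5.1 kcal/mol; both barriers are in electronic energy in the gas phase. Then, from B3LYP-D3(BJ)/def2-SVP to M06-2X/def2-TZVP//B3LYP-D3(BJ)/def2-SVP the barrier, counted from the separated molecules, rises by 9.1 kcal/mol; both barriers are in electronic energy in the gas phase. The third comparison runs the same way: from B3LYP-D3(BJ)/def2-SVP to ωB97X-D/6-311+G(d,p)//B3LYP-D3(BJ)/def2-SVP the barrier, counted from the separated molecules, rises by 5.3 kcal/mol; both barriers are in electronic energy in the gas phase.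

Last come the surroundings, with two continuum treatments for each of two solvents. For the opening case, the barrier, counted from the separated molecules, moves by 0.4 kcal/mol on the way from the gas phase into a conductor-like polarizable continuum model of acetonitrile, at B3LYP-D3(BJ)/def2-SVP, in electronic energy: the two values count as about the same. With the second treatment of that solvent, the barrier, counted from the separated molecules, falls by 1.1 kcal/mol on the way from the gas phase into the SMD (solvation model based on density) continuum model of acetonitrile, at B3LYP-D3(BJ)/def2-SVP, in electronic energy. Turning to the other solvent, the barrier, counted from the separated molecules, moves by 0.3 kcal/mol on the way from the gas phase into a conductor-like polarizable continuum model of toluene, at B3LYP-D3(BJ)/def2-SVP, in electronic energy: the two values count as about the same. Its second treatment completes the set: the barrier, counted from the separated molecules, moves by 1.0 kcal/mol on the way from the gas phase into the SMD (solvation model based on density) continuum model of toluene, at B3LYP-D3(BJ)/def2-SVP, in electronic energy: the two values count as about the same.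

Where does the step lead? The step has a reaction energy that comes to -23.2 kcal/mol between the minima at the two ends of the path, in electronic energy at ωB97M-V/def2-TZVP//B3LYP-D3(BJ)/def2-SVP in the gas phase. The path also shows a reaction energy that comes to -17.9 kcal/mol between the minima at the two ends of the path, in electronic energy at B3LYP-D3(BJ)/def2-SVP in the gas phase.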